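Four bonds are at stake in `CCO[C:5]1=[N:9][C@H:4](C)[CH2:6]1>>CCO[C:5](/[N:9]=[CH:4]/C)=[CH2:6]`: C6-C4, C6-C5, N9-C4 and C5-N9. C6-C4 breaks. C6-C5 rises to a double bond. N9-C4 rises to a double bond. C5-N9 drops to a single bond. No new bond forms between atoms that are unbonded in the reactant.

The reactant `CCO[C:5]1=[N:9][C@H:4](C)[CH2:6]1` holds a four-membered ring, and the product `[CH2:6]=[C:5](/[N:9]=[CH:4]/C)OCC` is an open chain. The ethoxy group stays on C5 and the methyl group stays on C4.

The step drawn here, read from left to right, is a four-electron ring opening of a 1-azetine.

How high is the saddle point between these two structures? From which point is that height counted? And what becomes of the number when the level of theory or the surrounding continuum is changed? One saddle point can carry several numbers, each correct for its own way of counting.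

Unless something else is named, an energy here is an electronic energy at ωB97M-V/def2-TZVP on geometries from B3LYP-D3(BJ)/def2-SVP in the gas phase, and a barrier is counted from the reactant at its lowest located minimum. On that footing, the climb from the reactant to the saddle point comes to a barrier of 37.3 kcal/mol in electronic energy above the reactant at its lowest located minimum at ωB97M-V/def2-TZVP//B3LYP-D3(BJ)/def2-SVP in the gas phase.

The path traced from the saddle point ends in a minimum on the reactant side, and this minimum offers a second zero. Counted from that point, the step has a barrier of 37.3 kcal/mol in electronic energy above the minimum at the reactant end of the path at ωB97M-V/def2-TZVP//B3LYP-D3(BJ)/def2-SVP in the gas phase.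

Next comes the method behind the energy, with the geometries held as they are. On the geometries optimised at B3LYP-D3(BJ)/def2-SVP, the saddle point's and those of the minima on both sides, the barrier in electronic energy above the reactant at its lowest located minimum in the gas phase comes to 33.7 kcal/mol at B3LYP-D3(BJ)/def2-SVP, 39.0 kcal/mol at M06-2X/6-31G(d), 37.3 kcal/mol at M06-2X/def2-TZVP, 38.6 kcal/mol at ωB97X-D/6-311+G(d,p) and 37.3 kcal/mol at ωB97M-V/def2-TZVP.

Each of three methods can also be read as a shift against the level that produced the geometries. In the case of the smaller basis set, going from B3LYP-D3(BJ)/def2-SVP to M06-2X/6-31G(d)//B3LYP-D3(BJ)/def2-SVP, in electronic energy in the gas phase, raises the barrier, counted from the reactant at its lowest located minimum, by 5.3 kcal/mol. With the same functional on the triple-zeta basis set, going from B3LYP-D3(BJ)/def2-SVP to M06-2X/def2-TZVP//B3LYP-D3(BJ)/def2-SVP, in electronic energy in the gas phase, raises the barrier, counted from the reactant at its lowest located minimum, by 3.6 kcal/mol. The remaining shift of this kind is that going from B3LYP-D3(BJ)/def2-SVP to ωB97X-D/6-311+G(d,p)//B3LYP-D3(BJ)/def2-SVP, in electronic energy in the gas phase, raises the barrier, counted from the reactant at its lowest located minimum, by 5.0 kcal/mol.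

The last variation places a continuum around the molecule, and four treatments of it can be taken as two pairs. In the first pair, going from the gas phase to a conductor-like polarizable continuum model of toluene at B3LYP-D3(BJ)/def2-SVP, in electronic energy, moves the barrier, counted from the reactant at its lowest located minimum, by 0.2 kcal/mol, which counts as about the same, and going from the gas phase to the SMD (solvation model based on density) continuum model of toluene at B3LYP-D3(BJ)/def2-SVP, in electronic energy, moves the barrier, counted from the reactant at its lowest located minimum, by 0.9 kcal/mol, which counts as about the same. In the second pair, going from the gas phase to a conductor-like polarizable continuum model of acetonitrile at B3LYP-D3(BJ)/def2-SVP, in electronic energy, moves the barrier, counted from the reactant at its lowest located minimum, by 0.4 kcal/mol, which counts as about the same, and going from the gas phase to the SMD (solvation model based on density) continuum model of acetonitrile at B3LYP-D3(BJ)/def2-SVP, in electronic energy, raises the barrier, counted from the reactant at its lowest located minimum, by 1.2 kcal/mol.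

What remains is where the step leads, the open chain. The step has a reaction energy of 2.2 kcal/mol in electronic energy between the minima at the two ends of the path at B3LYP-D3(BJ)/def2-SVP in the gas phase. The step shows a reaction energy of 7.0 kcal/mol in electronic energy between the minima at the two ends of the path at ωB97M-V/def2-TZVP//B3LYP-D3(BJ)/def2-SVP in the gas phase.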